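A: The drawing is `C1CC1[C:8](/[CH:5]=[CH:2]\[CH:4]=[CH2:7])=[CH:10]/[CH:11]=[CH2:1]>>C1CC1[C:8]1=[CH:5]/[CH:2]=[CH:4]\[CH2:7][CH2:1]/[CH:11]=[CH:10]\1`. The cyclopropyl group stands on C8, inside the chain. Read along the chain, the carbons run C1, C11, C10, C8, C5, C2, C4, C7. The two ends, C7 and C1, are methylene ends that carry no group.

B: Which bonds have to change?

A: C7-C1 forms. C7-C4, C2-C5, C8-C10 and C11-C1 drop to single bonds. C4-C2, C5-C8 and C10-C11 rise to double bonds. The product is a ring of eight carbon atoms that carries the cyclopropyl group.

B: And the class of the step?

A: The step drawn here, read from left to right, is an 8 pi electrocyclic ring closure of an octatetraene. The barrier is counted from the lowest conformer of the tetraene; the reactant end of the computed path is a coiled form of the chain that lies above that conformer, so a height counted from that end is smaller and is not the barrier of the reaction.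

B: How close are the two ends at the transition state?

A: The optimised saddle point has C7-C1 at 2.32 Å at the transition state, and the path ends with C7-C1 at 1.53 Å at the product end of the path.

B: Let us fix the terms for the next part: the charges are IAO charges and the bond orders are of Wiberg's kind, in the IAO basis, at B3LYP-D3(BJ)/def2-SVP. How far has the new bond come?

A: C7-C1 has made 29% of its change in bond order at the transition state, with C7-C1 with a bond order of 0.31.

B: With the group nearer C1, does the chain change alike at its two ends?

A: Next to C7, the calculation has C7-C4 with a bond order of 1.54 and then C4-C2 with a bond order of 1.34. Next to C1, it has C11-C1 with a bond order of 1.54 and then C10-C11 with a bond order of 1.34.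

B: What charge do the two ends carry?

A: The calculation places -0.26 e on C7 at the reactant end of the path and -0.24 e on C7 at the transition state. For the other end, it places -0.27 e on C1 at the reactant end of the path and -0.25 e on C1 at the transition state.

B: Where does that put the saddle point on the path?

A: The transition state is early.

B: How high is the climb?

A: The level is PBE0-D3(BJ)/def2-SVP//B3LYP-D3(BJ)/def2-SVP in the gas phase, the energies are given in free energy (low modes after Grimme, 1 atm) and a barrier is counted from the reactant at its lowest located minimum, unless something else is named. The tetraene has to cross a barrier of 13.5 kcal/mol in free energy (low modes after Grimme, 1 atm) above the reactant at its lowest located minimum at PBE0-D3(BJ)/def2-SVP//B3LYP-D3(BJ)/def2-SVP in the gas phase.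

B: And where does the step end?

A: The ring closure ends with a reaction energy of -15.7 kcal/mol in free energy (low modes after Grimme, 1 atm) between the reactant and the product, each at its lowest located minimum at PBE0-D3(BJ)/def2-SVP//B3LYP-D3(BJ)/def2-SVP in the gas phase.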